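`C[B:2](C)[O:6][C:9](C1CC1)=[CH2:5].[CH2:3]=[O:7]`

What happens to the barrier of this addition to formaldehyde when the group on C9 is a cyano group and not a cyclopropyl group?

Let us start with what the drawings tell us, before any energy comes in. The cyclopropyl member starts from `C[B:2](C)[O:6][C:9](C1CC1)=[CH2:5]`, the cyano member starts from `C[B:2](C)[O:6][C:9](C#N)=[CH2:5]`, and the partner in both is `[CH2:3]=[O:7]`. In each, C9 is double-bonded to C5 and singly bonded to O6, and O6 carries B2 with its two methyl groups. The one group that differs stands on C9 itself.

Now read the reaction as drawn for the cyclopropyl member: `C[B:2](C)[O:6][C:9](C1CC1)=[CH2:5].[CH2:3]=[O:7]>>C[B:2](C)[O:7][CH2:3][CH2:5][C:9](C1CC1)=[O:6]`. The bond C5-C3 forms, the bond B2-O7 forms, and O6-B2 breaks. C9 keeps its three neighbours, yet it is bonded to C5 and to O6, the atoms where those changes happen. Follow the atoms round and you find that the reacting atoms form a ring of six at the transition state.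

What would one expect from these structures alone? The forecaster reasoned that the group on C9 should matter most through the carbon-carbon bond formation. The forecaster reasoned that a cyano group would pull density out of the double bond and make C5 a poorer nucleophile. It expected the carbonyl forming at C9 to suffer beside a cyano group. It argued that a cyclopropyl group would do the opposite by donating into the double bond and enriching C5. It concluded that the cyclopropyl member should have the lower barrier and guessed the size of the gap.

What follows is electronic energy at ωB97M-V/def2-TZVP on geometries from B3LYP-D3(BJ)/def2-SVP in the gas phase wherever nothing else is named, with each barrier counted from the separated molecules. Turning to the two barriers, the blind forecast that the cyclopropyl member would have the lower barrier holds: the barrier in electronic energy above the separated molecules at ωB97M-V/def2-TZVP//B3LYP-D3(BJ)/def2-SVP in the gas phase for the cyano member, 3.7 kcal/mol, is higher than that for the cyclopropyl member, -1.0 kcal/mol. As for the size of the gap, the blind forecast of 4.0 kcal/mol for the gap by which the cyclopropyl member would lie below the other, both barriers taken in electronic energy above the separated molecules at ωB97M-V/def2-TZVP//B3LYP-D3(BJ)/def2-SVP in the gas phase, came out 0.7 kcal/mol too small, which counts as a hit. In the calculation, the barrier in electronic energy above the separated molecules at ωB97M-V/def2-TZVP//B3LYP-D3(BJ)/def2-SVP in the gas phase of the cyano member lies 4.7 kcal/mol above that of the cyclopropyl member.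

Now let us look inside each transition state, one bond at a time. For this part, bond orders are Wiberg bond orders in the IAO basis and charges are IAO charges, at B3LYP-D3(BJ)/def2-SVP. The transition state is early in both members, and the mean share of their change in bond order that the three forming and breaking bonds have made at the transition state of the cyano member, 36%, is larger than that at the transition state of the cyclopropyl member, 23%.

Begin at C5, the atom bonded to C9, which attacks C3. B2-O7 is further along than C5-C3 at the transition state of the cyclopropyl member, and at the transition state of the cyano member, C5-C3 is less advanced than B2-O7. Look next at the charges on the two carbons of that bond. The charge on C5 at the transition state of the cyano member, -0.38 e, is more positive than that at the transition state of the cyclopropyl member, -0.43 e. On the carbon of the partner, the charge on C3 at the transition state of the cyano member, 0.11 e, is more negative than that at the transition state of the cyclopropyl member, 0.15 e.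

The boron comes next: B2 moves from O6 to O7. At the transition state of the cyano member, B2-O7 is further along than O6-B2, and at the transition state of the cyano member, O6-B2 and C5-C3 are about equally far along. On the boron itself, the charge on B2 at the transition state of the cyclopropyl member, 0.36 e, and that at the transition state of the cyano member, 0.35 e, are about the same. At its new partner, the charge on O7 at the transition state of the cyclopropyl member, -0.24 e, is more positive than that at the transition state of the cyano member, -0.27 e.

Step back from the single bonds and ask how evenly the three of them change. The synchronicity at the transition state of the cyano member, 0.78, is larger than that at the transition state of the cyclopropyl member, 0.68. And where does the step end? The reaction energy in electronic energy between the separate, relaxed molecules of the two sides at ωB97M-V/def2-TZVP//B3LYP-D3(BJ)/def2-SVP in the gas phase for the cyclopropyl member, -37.1 kcal/mol, is lower than that for the cyano member, -30.1 kcal/mol.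

One atom of the ring is left to examine: O6, the oxygen on C9 that gives up the boron. The charge on O6 at the transition state of the cyclopropyl member, -0.39 e, is more negative than that at the transition state of the cyano member, -0.33 e.

Does the charge on O6 at the transition state go along with the barrier here?

In this pair the lower barrier in electronic energy above the separated molecules at ωB97M-V/def2-TZVP//B3LYP-D3(BJ)/def2-SVP in the gas phase goes with the more negative charge on O6 at the transition state.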